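`CC(C)[C@H:3]1[O:9][C@H:6]1C>>CC(C)[CH2:3][O+:9]=[C-:6]C` and `[H]/N=[C:12](\[N:2]=[N:4]\C)[O:8]C>>C[N:4]([N:2]=[C:12]=N)[O:8]C`: two reactions, each drawn with labels on the heavy atoms whose bonds change. When two barriers are carried from electronic energy all the way to free energy, do they keep their order and their distance from each other?

What has to be known of the first reaction, to begin with, is what the reactant is. `CC(C)[C@H:3]1[O:9][C@H:6]1C` is an epoxide, a ring of three atoms. The ring is made of C3, O9 and C6. C3 bears an isopropyl group and one hydrogen; C6 bears a methyl group and the hydrogen H6. Which bonds have to go? C3-C6 breaks, and with it the ring opens. C6-H6 breaks as well, and C3-H6 forms: the hydrogen moves from one ring carbon to the neighbouring one. O9-C6 rises to a double bond. What is there at the end that was absent at the start? `CC(C)[CH2:3][O+:9]=[C-:6]C` is an open chain. C3 now carries two hydrogens and is still bonded to O9. O9 is drawn with a formal positive charge and C6 with a formal negative charge, and C6 holds just its methyl group and its double bond to O9. At the saddle point three of the four named atoms form a ring, and a bond that changes lies outside it.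

The second reaction needs the same questions. `[H]/N=[C:12](\[N:2]=[N:4]\C)[O:8]C` is an open chain built around the carbon C12. C12 holds three groups: an imine nitrogen with one hydrogen, doubly bonded; a methoxy group, attached through O8; and the nitrogen N2. N2 is doubly bonded to N4, and N4 bears a methyl group. Which bonds have to go here? C12-O8 breaks and O8-N4 forms: the methoxy group leaves the carbon and arrives on the methyl-bearing nitrogen of the azo unit. N2-N4 drops to a single bond, and C12-N2 rises to a double bond. What is new at the end? In `C[N:4]([N:2]=[C:12]=N)[O:8]C` C12 has two double bonds to nitrogen, one to N2 and one to the nitrogen that kept its hydrogen. N4 now has three single bonds: to N2, to its methyl group and to O8. The reacting atoms C12, N2, N4 and O8 form a ring of four atoms at the saddle point.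

Where are the two alike, read off the drawings alone? In each, one group walks from an atom to a nearby atom within a single molecule, and nothing is split off. Where do they part? The epoxide is made of carbon, hydrogen and one oxygen, and it starts with a ring that opens. The azo compound holds three nitrogens; it starts with a chain and ends with a chain. The product of the ring opening is drawn with formal charges, the product of the methoxy shift with none. The wanderer is a hydrogen in one case and a methoxy group in the other, and the two differ in much else besides. On the point of the wandering group, one or more of the bonds that form or break in the first reaction end at a hydrogen atom, in the second reaction none does; both start from one molecule and end as one.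

Now the energies, and with them their conventions. Each barrier is counted from the minimum at the reactant end of the path; all stand at ωB97M-V/def2-TZVP on geometries from B3LYP-D3(BJ)/def2-SVP in the gas phase. A frequency calculation at B3LYP-D3(BJ)/def2-SVP gives the zero-point and thermal terms; the temperature is 298.15 K. The first reaction's barrier in kcal/mol: electronic energy 77.9; with zero-point energy 74.0; enthalpy 74.0; free energy (harmonic, 1 atm) 73.9; free energy (low modes after Grimme, 1 M) 73.9. The second reaction's barrier in kcal/mol: electronic energy 77.3; with zero-point energy 74.6; enthalpy 74.5; free energy (harmonic, 1 atm) 75.1; free energy (low modes after Grimme, 1 M) 74.9.

The standard state has to be looked at next. From 1 atm to 1 M neither free-energy barrier moves: in each reaction one species becomes one saddle point. Apart from the standard state, the last step moves the first reaction's barrier by 0.0 and the second's by -0.2 kcal/mol: the low modes' treatment after Grimme.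

For the hydrogen shift in the epoxide and the methoxy shift in the azo compound, the opening question can be taken up: the two barriers lie within 1.0 kcal/mol of each other at both ends of the series, in electronic energy and in free energy (low modes after Grimme, 1 M). The epoxide's hydrogen goes from carbon to carbon, and many reactions of one molecule do likewise: the first reaction's zero-point step, -3.9 kcal/mol, lies between the first and the last tenth of the 830 reactions from one molecule, where a hydrogen goes from carbon to carbon: median -3.7, first and last tenth -5.2 and -2.7 kcal/mol. The methoxy shift closes its ring of four with heavy atoms alone, and it too has a family to be set against: -2.7 kcal/mol is the second reaction's zero-point step; the 2,894 reactions from one molecule with no hydrogen among the atoms whose bonds form or break, whose changing bonds close a ring of four, have a median of -1.9, with the first tenth at -3.3 and the last at -0.8 kcal/mol: it lies between the two tenths. Side by side, for the ring opening and the methoxy shift, adding zero-point energy moves the first reaction's barrier by -3.9 and the second reaction's by -2.7 kcal/mol: the first reaction's step is the lower by 1.2 kcal/mol. C6-H6 breaks and C3-H6 forms in the epoxide, and a count of the stretching modes comes next: the first reaction has twelve modes above 2,500 cm-1 in the reactant and eleven at the saddle point; the second has seven and seven; in both the first count equals the number of bonds to hydrogen atoms. What do the bonds to hydrogen contribute in each molecule? In the calculation, of the two zero-point steps the modes above 2,500 cm-1 give -4.5 in the first reaction and +0.2 kcal/mol in the second reaction, 4.7 kcal/mol apart, the lower in the first reaction; all other modes together give +0.6 and -2.9 kcal/mol. For the hydrogen shift in the epoxide set against the methoxy shift, the zero-point step is the lower where a hydrogen is among the atoms whose bonds form or break, as in 79 of 100 pairs of this kind. The modes above 2,500 cm-1 are the stretches of the bonds to hydrogen; a hydrogen whose bond changes has no such stretch at the saddle point, and its zero-point energy comes off the barrier.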